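In `FC(F)(F)[C:2]1=[CH:8][C@@H:3](F)[O:6]1>>FC(F)(F)[C:2](/[CH:8]=[CH:3]/F)=[O:6]` the bond that breaks is O6-C3, and the ring opens there; C2-C8 drops to a single bond, while O6-C2 and C8-C3 each rise to a double bond. No two atoms that stand apart in the reactant become joined. The reactant is a four-membered ring of three carbons and one oxygen, with one double bond inside the ring. Its oxygen, O6, is bonded to C2 and C3. C2 is one end of the ring double bond and carries the trifluoromethyl group. C8, the other end, carries one hydrogen. C3 is the saturated ring carbon, joined to C8, and carries one hydrogen and one fluorine. The product has no ring: it is an open-chain ketone in which C2 is the carbonyl carbon, and its new carbon-carbon double bond, with fluorine on C3, is drawn in the (E) form.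

The numbers of 54 reactions of our own computing, each, as drawn, a four-electron ring opening of a 2H-oxete, stand together on a card (a summary in numbers, counted over reactions of one class) of this reaction's class; these reactions all start from a 2H-oxete with a group at position 2, the saturated carbon, a 3-methyl or 4-methyl-2H-oxete with a group at position 2, a 2-methyl-2H-oxete with a group at position 3 or 4, or a 2H-oxete with a trifluoromethyl group at position 4 and a group at position 2; the card takes, of each reaction, the path that forms the new stereogenic double bond in the (E) form. Energies are electronic energies at ωB97M-V/def2-TZVP//B3LYP-D3(BJ)/def2-SVP in the gas phase; a barrier counts from the minimum at the reactant end of the path. The barriers on the card centre on a median of 21.2 kcal/mol and, for eight of ten, stay between 15.2 kcal/mol and 27.5 kcal/mol. On its own members, one left out at a time, the card's estimate errs by 3.9 kcal/mol on the mean and stays within two kcal/mol for 31% of them. Without this reaction in the count the card's median, its estimate, is 21.3 kcal/mol. This reaction's calculated barrier is 20.6 kcal/mol. The range of eight in ten of the card's barriers has this one inside it. The estimate came out 0.7 kcal/mol too high, a miss smaller than the card's mean error of 3.9 kcal/mol. At the saddle point, the card has O6-C3 between 1.96 Å and 2.01 Å in eight of ten reactions and estimates 1.98 Å; calculated: 1.95 Å.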